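How high is the barrier for each of the two orientations in which the nitrone `C=[N+]([O-])C1CC1` can add across the alkyne `CC#Cc1ccccn1`, and how do the two transition states differ?

The labelled nitrone `C1CC1[N+:6](=[CH2:9])[O-:7]` has a cyclopropyl group on N6. N6 carries the formal positive charge, with a double bond to C9 and a single bond to O7, and O7 carries the formal negative charge. C9 is a bare methylene end. The labelled alkyne `C[C:5]#[C:8]c1ccccn1` has its triple bond between C5 and C8. C5 bears a methyl group and C8 bears a pyridyl ring. The two ends of the triple bond carry different groups, so the nitrone can meet them in two ways.

Path 1 is drawn as `C1CC1[N+:6](=[CH2:9])[O-:7].C[C:5]#[C:8]c1ccccn1>>C[C:5]1=[C:8](c2ccccn2)[O:7][N:6](C2CC2)[CH2:9]1`. Two bonds form, C9-C5 and O7-C8, and the ring oxygen ends up on the carbon bearing the pyridyl ring. Path 2 is drawn as `C1CC1[N+:6](=[CH2:9])[O-:7].C[C:5]#[C:8]c1ccccn1>>C[C:5]1=[C:8](c2ccccn2)[CH2:9][N:6](C2CC2)[O:7]1`. Two bonds form here too, C9-C8 and O7-C5, and the ring oxygen ends up on the carbon bearing the methyl group. Each product holds a five-membered ring of C5, C8, O7, N6 and C9, and in each C9-N6 drops to a single bond and C5-C8 drops to a double bond.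

The forecaster reasoned that the pyridyl ring would be the decisive group at this fork. It reasoned that the carbon-carbon bond would run ahead of the carbon-oxygen bond. The alkyne carbon not yet bonded would then carry a partial charge. On path 1 that carbon would be C8, and the forecaster argued that the pyridyl ring would delocalize the charge there. On path 2 it would be C5, and the forecaster argued that the methyl group would offer only weak help. The forecaster expected that path 1 would have the lower barrier, and that a gap in that direction would separate the two.

Here the level is ωB97M-V/def2-TZVP//B3LYP-D3(BJ)/def2-SVP in the gas phase, energies are told in electronic energy and a barrier is measured from the separated molecules, save where something else is named. The blind forecast that path 1 would have the lower barrier does not hold: the barrier in electronic energy above the separated molecules at ωB97M-V/def2-TZVP//B3LYP-D3(BJ)/def2-SVP in the gas phase on path 2, 12.6 kcal/mol, is lower than that on path 1, 13.9 kcal/mol. On the size of the gap, the blind forecast of 1.5 kcal/mol for the gap by which path 1 would lie below the other, both barriers taken in electronic energy above the separated molecules at ωB97M-V/def2-TZVP//B3LYP-D3(BJ)/def2-SVP in the gas phase, came out 2.8 kcal/mol too large.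

Next come the transition states, where the five reacting atoms form a ring on both paths. The calculation finds C9-C5 at 2.05 Å and O7-C8 at 2.31 Å at the transition state of path 1. The optimised structure on the other fork has C9-C8 at 2.20 Å and O7-C5 at 2.10 Å at the transition state of path 2.

At ωB97M-V/def2-TZVP, path 2 is favoured over path 1, of the paths computed, and the levels tried divide on that verdict. The barrier in electronic energy above the separated molecules at ωB97M-V/def2-TZVP//B3LYP-D3(BJ)/def2-SVP in the gas phase of path 1 lies 1.3 kcal/mol above that of path 2.

What separates the two saddle points? By bond order is meant the Wiberg bond order in the IAO basis, by charge the IAO charge, at B3LYP-D3(BJ)/def2-SVP. On the progress of the two new bonds, C9-C5 is further along than O7-C8 at the transition state of path 1, while at the transition state of path 2, C9-C8 and O7-C5 are about equally far along. As for the position along the path, the transition state is early in both paths.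

The charges on the two alkyne carbons come next. The computed structure of the first path carries a charge of -0.05 e on C5 at the transition state of path 1 and a charge of -0.02 e on C8. The same two atoms on the second path have a charge of 0.05 e on C5 at the transition state of path 2 and a charge of -0.13 e on C8. For the two nitrone termini, the two paths are about the same in the charge on C9 and the charge on O7, all at the transition state.

The products are `CC1=C(c2ccccn2)ON(C2CC2)C1` on path 1 and `CC1=C(c2ccccn2)CN(C2CC2)O1` on path 2, and the reaction energy in electronic energy between the separate, relaxed molecules of the two sides at ωB97M-V/def2-TZVP//B3LYP-D3(BJ)/def2-SVP in the gas phase on path 1, -51.8 kcal/mol, is higher than that on path 2, -55.2 kcal/mol.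

Finally, for the level used for the geometries, the barrier in electronic energy above the separated molecules at B3LYP-D3(BJ)/def2-SVP in the gas phase on path 2, 7.9 kcal/mol, and that on path 1, 7.0 kcal/mol, are about the same.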